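We write `CO[C@H:6]1[CH:5]=[C:8](Cl)[C:2]1=O>>CO/[CH:6]=[CH:5]/[C:8](Cl)=[C:2]=O` on the board and start with the bonds: C2-C6 breaks, C2-C8 rises to a double bond, C5-C6 rises to a double bond, and C8-C5 drops to a single bond. The reactant is a four-membered ring carrying a carbonyl group. C6 bears the methoxy group, C8 bears the chlorine, and C2 is the carbonyl carbon. As drawn, from left to right, this step is an electrocyclic ring opening of a cyclobutenone to a vinylketene. One saddle point stands between the two structures. How high is it? And when we quote its height, what exactly are we quoting: which kind of energy, which level of theory, which medium?

Let us fix a convention. What follows is electronic energy at ωB97M-V/def2-TZVP on geometries from B3LYP-D3(BJ)/def2-SVP in the gas phase wherever nothing else is named, with each barrier counted from the reactant at its lowest located minimum. The calculation then gives a 27.2 kcal/mol barrier in electronic energy above the reactant at its lowest located minimum at ωB97M-V/def2-TZVP//B3LYP-D3(BJ)/def2-SVP in the gas phase for the ring opening.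

Now we keep the saddle point and change the kind of energy, one term at a time. The next entry on our board is a 25.6 kcal/mol barrier in electronic energy with zero-point energy above the reactant at its lowest located minimum at ωB97M-V/def2-TZVP//B3LYP-D3(BJ)/def2-SVP in the gas phase. The enthalpy of activation is the difference in enthalpy between the saddle point and the reactant, both taken at the same temperature and pressure. For our step the calculation has a 25.7 kcal/mol barrier in enthalpy above the reactant at its lowest located minimum at ωB97M-V/def2-TZVP//B3LYP-D3(BJ)/def2-SVP in the gas phase. On to the free energy, where we write down a 25.4 kcal/mol barrier in free energy (harmonic, 1 atm) above the reactant at its lowest located minimum at ωB97M-V/def2-TZVP//B3LYP-D3(BJ)/def2-SVP in the gas phase. Treating the low modes separately brings a 25.4 kcal/mol barrier in free energy (low modes after Grimme, 1 atm) above the reactant at its lowest located minimum at ωB97M-V/def2-TZVP//B3LYP-D3(BJ)/def2-SVP in the gas phase. Changing the standard state completes the line with a 25.4 kcal/mol barrier in free energy (low modes after Grimme, 1 M) above the reactant at its lowest located minimum at ωB97M-V/def2-TZVP//B3LYP-D3(BJ)/def2-SVP in the gas phase.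

Now we hold the geometries and turn to other levels. On the geometries optimised at B3LYP-D3(BJ)/def2-SVP, the saddle point's and those of the minima on both sides, the barrier in electronic energy above the reactant at its lowest located minimum in the gas phase comes to 22.2 kcal/mol at B3LYP-D3(BJ)/def2-SVP, 26.3 kcal/mol at M06-2X/6-311+G(d,p), 25.0 kcal/mol at PBE0-D3(BJ)/def2-SVP, 26.9 kcal/mol at ωB97X-D/6-311+G(d,p) and 27.2 kcal/mol at ωB97M-V/def2-TZVP. Each shift against the geometry's own level goes on the board as well. In electronic energy in the gas phase, the change from B3LYP-D3(BJ)/def2-SVP to M06-2X/6-311+G(d,p)//B3LYP-D3(BJ)/def2-SVP raises the barrier, counted from the reactant at its lowest located minimum, by 4.2 kcal/mol. In the same way, in electronic energy in the gas phase, the change from B3LYP-D3(BJ)/def2-SVP to PBE0-D3(BJ)/def2-SVP//B3LYP-D3(BJ)/def2-SVP raises the barrier, counted from the reactant at its lowest located minimum, by 2.8 kcal/mol. Likewise, in electronic energy in the gas phase, the change from B3LYP-D3(BJ)/def2-SVP to ωB97X-D/6-311+G(d,p)//B3LYP-D3(BJ)/def2-SVP raises the barrier, counted from the reactant at its lowest located minimum, by 4.8 kcal/mol.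

Solvent enters at the end, two solvents with two continuum treatments each. Going from the gas phase to a conductor-like polarizable continuum model of acetonitrile at B3LYP-D3(BJ)/def2-SVP, in electronic energy, moves the barrier, counted from the reactant at its lowest located minimum, by 0.2 kcal/mol, which counts as about the same. With the second treatment, going from the gas phase to the SMD (solvation model based on density) continuum model of acetonitrile at B3LYP-D3(BJ)/def2-SVP, in electronic energy, moves the barrier, counted from the reactant at its lowest located minimum, by 0.6 kcal/mol, which counts as about the same. The other solvent brings its own pair: going from the gas phase to a conductor-like polarizable continuum model of toluene at B3LYP-D3(BJ)/def2-SVP, in electronic energy, moves the barrier, counted from the reactant at its lowest located minimum, by 0.1 kcal/mol, which counts as about the same, and going from the gas phase to the SMD (solvation model based on density) continuum model of toluene at B3LYP-D3(BJ)/def2-SVP, in electronic energy, moves the barrier, counted from the reactant at its lowest located minimum, by 0.6 kcal/mol, which counts as about the same.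

Where does the step lead? The path has a -2.2 kcal/mol reaction energy in electronic energy between the minima at the two ends of the path at B3LYP-D3(BJ)/def2-SVP in the gas phase. The calculation also gives a 1.2 kcal/mol reaction energy in electronic energy between the minima at the two ends of the path at ωB97M-V/def2-TZVP//B3LYP-D3(BJ)/def2-SVP in the gas phase.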